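Bonds to account for in `CC(C)[C@@H:3](C(=O)N(C)C)[C:7](=O)[N:1]=[N+:6]=[N-:9]>>CC(C)[C@@H:3](C(=O)N(C)C)[N:1]=[C:7]=O.[N:6]#[N:9]`: C3-N1 forms, C3-C7 breaks and N1-N6 breaks. That makes one new bond and two lost ones. Two other bonds change order as drawn: C7-N1 rises to a double bond, and N6-N9 goes from the double bond of the azide to the triple bond of dinitrogen. The step drawn here, read from left to right, is a Curtius rearrangement.

Now the molecules, spelled out for later me. The reactant is an acyl azide. C7 is a carbonyl carbon, bonded to its oxygen, to C3 and to N1. The azide chain runs N1, N6, N9, with a formal plus on N6 and a formal minus on N9, and the molecule as a whole is neutral. Two molecules come out. One is an isocyanate, in which N1 stands between C3 and C7, and C7 holds its oxygen by a double bond. The other is dinitrogen, made of N6 and N9.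

Going atom by atom. C3 starts bonded to C7 and ends bonded to N1: this is the carbon that changes partner. Its other three substituents stay on it in the drawing: a hydrogen, an isopropyl group and the carbonyl carbon of a dimethylamide group. So the reacting carbon carries one hydrogen and two carbon substituents besides C7. The amide carbonyl is a separate one from the carbonyl at C7, and no atom of the dimethylamide group changes a bond as drawn. C3 is also a stereocentre as drawn, and its stereo mark stands the same on both sides, with N1 written in the place that C7 held. N1 starts with the neighbours C7 and N6 and ends with the neighbours C3 and C7. C7 starts with three neighbours and ends with two, N1 and its oxygen. N6 and N9 leave as a neutral molecule, and no atom of the isocyanate carries a formal charge.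

A bond's progress is the share made of its change in Wiberg bond order from end to end of the path; the energies, electronic, in the gas phase, at B3LYP-D3(BJ)/def2-SVP, count from the minimum at the reactant end of the path. 36.8 kcal/mol up to the saddle point, -48.3 kcal/mol from end to end of the path. The saddle point in numbers: C3-N1 2.21 Å (bond order 0.16), C3-C7 1.62 Å (bond order 0.74) and N1-N6 1.81 Å (bond order 0.47). The 165 steps of its class, computed alike, have a median of 35% for how far the three forming and breaking bonds have come at the saddle point, and eight of ten lie between 33% and 36%; here it is 36% on the mean: this step lies at the upper edge of that span, within a point of its end. Of these steps the half with a reaction energy of -47.7 kcal/mol or under has its saddle points at a median of 35%, the other half at 35%: within a point of each other: in this class the two halves do not part; this step is of the more downhill half. Three classes, computed alike and ordered by their median reaction energies, each with that median and, behind it, the median of how far the bonds have come at its saddle points: this step's own class, 165 steps: -47.7 kcal/mol, 35%; 36 steps of the kind a transfer of two hydrogens from an amine borane to an imine: -19.1 kcal/mol, 38%; 58 steps of the kind a 1,5-electrocyclisation of a vinyldiazo compound to a 3H-pyrazole: -2.4 kcal/mol, 41%. Eight of ten or more of the steps of this step's class keep within 2 points of its median; allow for as much on a next step of the class. On the same geometries the more reliable ωB97M-V/def2-TZVP gives this step a barrier of 28.8 kcal/mol and a reaction energy of -55.9 kcal/mol. At ωB97M-V/def2-TZVP the median reaction energy for this step's class would be about -56 kcal/mol in place of -47.7 kcal/mol. At ωB97M-V/def2-TZVP the median reaction energy for the 1,5-electrocyclisation of a vinyldiazo compound to a 3H-pyrazole would be about -9 kcal/mol in place of -2.4 kcal/mol.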